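The frontier orbital energies of the two molecules open this analysis, and the molecules need names: partner A is `[CH2:8]=[N+:6]1[N-:1]C(=O)CC1(C)C`, which bears N1, N6 and C8, and partner B is `[CH2:3]=[N:4]CC#N`, which bears C3 and N4. Partner A has the HOMO of partner A at -6.1 eV at B3LYP-D3(BJ)/def2-SVP and the LUMO of partner A at -1.5 eV at B3LYP-D3(BJ)/def2-SVP. Partner B has the HOMO of partner B at -7.8 eV at B3LYP-D3(BJ)/def2-SVP and the LUMO of partner B at -1.2 eV at B3LYP-D3(BJ)/def2-SVP. Which pairing of a filled with an empty orbital lies closer? The gap from the HOMO of partner A to the LUMO of partner B at B3LYP-D3(BJ)/def2-SVP, 4.9 eV, is smaller than the gap from the HOMO of partner B to the LUMO of partner A at B3LYP-D3(BJ)/def2-SVP, 6.3 eV.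

The step as drawn is `CC1(C)CC(=O)[N-:1][N+:6]1=[CH2:8].N#CC[N:4]=[CH2:3]>>CC1(C)CC(=O)[N:1]2[N:6]1[CH2:8][N:4](CC#N)[CH2:3]2`. As drawn, from left to right, this step is a 1,3-dipolar cycloaddition of an azomethine imine to an imine. Partner A is a five-membered ring of N1, N6, a carbon bearing two methyl groups, a methylene carbon and a carbonyl carbon. N1, formally negative, is bonded to the carbonyl carbon and to N6. N6, formally positive, carries the double bond to the methylene end C8 and is bonded to the carbon with the two methyl groups. In partner B, N4 carries the cyanomethyl group and a double bond to the methylene carbon C3. Comparing the two sides of the arrow, C8-N4 and N1-C3 are the two new bonds, while C8-N6 and N4-C3 each drop to a single bond. N1, N6, C8, N4 and C3 then make up a new five-membered ring, fused to the old one at N1 and N6.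

In what follows, by bond order is meant the Wiberg bond order in the IAO basis, by charge the IAO charge, at B3LYP-D3(BJ)/def2-SVP. Do the two new bonds grow at one pace, or does one run ahead? Where on the path does the saddle point lie? The exo transition state, with a single imaginary frequency of 427i cm-1, shows lengths of 2.08 Å for C8-N4 and 1.98 Å for N1-C3 at the transition state. The product has C8-N4 measuring 1.47 Å at the product end of the path and N1-C3 measuring 1.44 Å. The new bonds stand at a C8-N4 bond order of 0.40 at the transition state and an N1-C3 bond order of 0.46. The two bonds drawn double in the reactants show a C8-N6 bond order of 1.41 and an N4-C3 bond order of 1.45. How far has each new bond come? C8-N4 stands at 41% of its change in bond order, and N1-C3 stands at 46% of its change in bond order. N1-C3 and C8-N4 are about equally far along at the transition state, and along the path N1-C3 and C8-N4 change together. The path has a single stage, and the saddle point is central.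

Which partner gives electrons on the way to the saddle point? Partner A has given up 0.12 e of charge at the transition state, and partner B has taken up 0.12 e of charge at the transition state.

The energies come next. The setting, unless another is named: electronic energy, ωB97X-D/def2-TZVP//B3LYP-D3(BJ)/def2-SVP, the gas phase, with a barrier measured from the separated molecules. How high is the climb? The calculation gives an 8.6 kcal/mol barrier at ωB97X-D/def2-TZVP//B3LYP-D3(BJ)/def2-SVP in the gas phase, in electronic energy, above the separated molecules. What does it cost to bend each partner into its shape at the saddle point, and what does their contact return? The 15.6 kcal/mol of electronic energy to distort partner A, the 11.2 kcal/mol of electronic energy to distort partner B and the electronic interaction energy of -23.1 kcal/mol between them add up to the barrier of 3.7 kcal/mol in electronic energy above the separated molecules at B3LYP-D3(BJ)/def2-SVP in the gas phase. Where does the step end? It closes with a -34.9 kcal/mol reaction energy at ωB97X-D/def2-TZVP//B3LYP-D3(BJ)/def2-SVP in the gas phase, in electronic energy, between the separate, relaxed molecules of the two sides.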